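In the five-membered ring of `CC(C)C[C:6]1=[CH:7][C@@H:8](C)[S:2](=O)(=O)[CH2:3]1`, the sulfonyl sulfur S2, with its two oxygen atoms, is bonded to C8 and to C3. C8 bears a methyl group and one hydrogen; C3 is a methylene carbon. C6, next to C3, bears an isobutyl group and is joined by the ring's double bond to C7, which bears one hydrogen and is bonded to C8. The step as drawn is `CC(C)C[C:6]1=[CH:7][C@@H:8](C)[S:2](=O)(=O)[CH2:3]1>>CC(C)C[C:6](/[CH:7]=[CH:8]/C)=[CH2:3].O=[S:2]=O`. The step drawn here, read from left to right, is a cheletropic loss of sulfur dioxide from a 3-sulfolene to a diene. The product side holds two separate molecules, the open-chain diene `[CH2:3]=[C:6](/[CH:7]=[CH:8]/C)CC(C)C` and sulfur dioxide `O=[S:2]=O`. The C8-S2 bond breaks and the C3-S2 bond breaks; S2 ends bonded to its two oxygen atoms alone, and the ring is gone. No pair of atoms becomes newly bonded. C8-C7 rises to a double bond, and C6-C3 rises to a double bond, while C7-C6 drops to a single bond. The C8-C7 double bond is drawn trans. In the diene, C3 is a methylene end, C6 bears the isobutyl group at an inner position, and C8, a stereocentre in the reactant, bears the methyl group and one hydrogen at the other end. Reaction energies are differences between the separate, relaxed molecules of the two sides; only the level of the energy changes: the geometries are those of B3LYP-D3(BJ)/def2-SVP; electronic energies in the gas phase are used throughout. The reaction energy of this step is 18.2 kcal/mol at M06-2X/def2-TZVP, 19.1 kcal/mol at ωB97M-V/def2-TZVP; the shift is +0.9 kcal/mol. For this class (493 counted steps), the same change of level shifts the reaction energy by +0.8 kcal/mol in the median, by +0.4 kcal/mol to +1.5 kcal/mol in eight of ten; this step is among those counted and lies inside that span. For a further step in this class, add 0.8 kcal/mol to the value at M06-2X/def2-TZVP, and the result estimates its reaction energy at ωB97M-V/def2-TZVP, give or take 0.7 kcal/mol, that span's farthest reach from its median; the margin tells how well the one level can stand in for the other in this class, not how accurate either is. For this step the rule yields 18.2 kcal/mol plus 0.8 kcal/mol, that is 19.0 kcal/mol; the value computed at ωB97M-V/def2-TZVP is 19.1 kcal/mol; the difference, 0.1 kcal/mol, is inside the margin.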